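On the left of `CC/[N:7]=[C:8](\C)[N:1](c1ccco1)[C:5](C)=O>>CC[N:7](/[C:8](C)=[N:1]/c1ccco1)[C:5](C)=O`, an acetyl group and a furan ring sit on N1, and an ethyl group sits on N7. The step drawn here, read from left to right, is a 1,3-shift of an acyl group between the two nitrogens of an amidine.

What does each reacting atom bear in the reactant? C8 is the central carbon of the amidine: it carries a methyl group, a single bond to N1 and a double bond to N7. N1 has three carbon neighbours: C8, C5 and the furan carbon next to the ring oxygen. It bears no hydrogen. N7 has two carbon neighbours, C8 and the methylene carbon of the ethyl group. C5 is the carbonyl carbon of the acetyl group, and it carries a methyl group and a double bond to oxygen.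

Which bonds change? The new bond C5-N7 forms, and C5-N1 breaks. N1-C8 rises to a double bond, and C8-N7 drops to a single bond.

What remains as it was? The furan ring keeps its five ring atoms and stays on N1. The methyl group stays on C8, the ethyl group stays on N7, and C5 keeps its methyl group and its carbonyl oxygen. Reactant and product are isomers, and neither carries a formal charge.

What is new in the product, `CC[N:7]([C:5](C)=O)/[C:8](C)=[N:1]/c1ccco1`? N7 now bears the acetyl group beside its ethyl group and C8, which makes it an amide nitrogen. N1 now bears only the furan ring and its double bond to C8.

Gas phase, electronic energies, barriers from the reactant at its lowest located minimum; the geometries come from B3LYP-D3(BJ)/def2-SVP. Between B3LYP-D3(BJ)/def2-SVP and ωB97M-V/def2-TZVP this step's barrier moves by +3.4 kcal/mol: from 24.4 kcal/mol to 27.8 kcal/mol. Its class, 49 steps computed alike, has a median of +1.4 kcal/mol for that change, with eight of ten from +0.8 kcal/mol to +2.0 kcal/mol: this step lies over the upper end of that span. Add the class's median to a barrier at B3LYP-D3(BJ)/def2-SVP: in eight of ten or more of these steps the sum lay within 0.6 kcal/mol of the barrier at ωB97M-V/def2-TZVP; on a next step of the class allow for as much. On this step itself 24.4 kcal/mol with the median added gives 25.8 kcal/mol, 2.0 kcal/mol from the 27.8 kcal/mol at ωB97M-V/def2-TZVP: outside that allowance; with nothing added the two barriers lie 3.4 kcal/mol apart; this step is one of the 49 steps counted.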